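`CC(=O)N(N)[CH:7](N)[OH:4]`

Start with what sits on the reacting atoms in the drawing: one carbon, C7, carries a hydroxyl oxygen, a hydrogen and two nitrogens, in `CC(=O)N(N)[CH:7](N)[OH:4]>>CC(=O)N(N)[C:7](N)=[O:4].[H][H]`. What changes in this step is this: a hydrogen-hydrogen bond forms, a carbon-hydrogen bond breaks, a hydrogen-oxygen bond breaks and a carbon-oxygen single bond becomes a double bond; the class of this step holds steps that start from one molecule, taken from two public data sets and computed anew, that share one pattern of such changes with it. In the steps of one class the same bonds change and the same ones share an atom; the members have at most 9 non-hydrogen atoms.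

What is the reactant? It is a single neutral molecule with no ring in it. Which nitrogens stand on C7? One is an amino group. The other bears three substituents: C7, a second amino group and an acetyl group, whose carbonyl carbon carries a methyl group. And the two hydrogens that react? You find H4 on O4 and H7 on C7, so they stand on neighbouring atoms. Which bonds change? C7-H7 breaks, O4-H4 breaks, H4-H7 forms, and C7-O4 rises to a double bond. At the saddle point, C7, O4, H4 and H7 make up a ring of four atoms. What is new in the products? You now have a hydrogen molecule made of H4 and H7, and a carbonyl group in which C7 bears O4 by a double bond, with no hydrogen left on either atom.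

Geometries from B3LYP-D3(BJ)/def2-SVP; on them electronic energies in the gas phase, barriers from the minimum at the reactant end of the path. This step's barrier is 56.7 kcal/mol at B3LYP/def2-SVP and 55.6 kcal/mol at B3LYP-D3(BJ)/def2-SVP: it moves by -1.1 kcal/mol. Among the 106 steps of its class computed alike the median move is -0.5 kcal/mol; between -1.0 kcal/mol and -0.3 kcal/mol lie eight of ten: this step lies under the lower end of that span. The class's median move is small, -0.5 kcal/mol, so it is the allowance that counts; for a next step of this class computed alike, add the class's median to its barrier at B3LYP/def2-SVP and allow 0.5 kcal/mol either way for the barrier at B3LYP-D3(BJ)/def2-SVP: it held in eight of ten or more of these steps. This step's own barriers, 56.7 kcal/mol at B3LYP/def2-SVP and 55.6 kcal/mol at B3LYP-D3(BJ)/def2-SVP, differ by 1.1 kcal/mol; adding the median gives 56.2 kcal/mol and leaves 0.6 kcal/mol: outside the allowance. The 106 steps counted include this step.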